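Let's start with what you can read straight off the drawing, the groups on and next to the reacting atoms: `CO/[C:4](=[N:7]\C)[N-:5][N+:6]#[C:9]c1ccc(F)cc1>>CO[c:4]1[n:7](C)[c:9](-c2ccc(F)cc2)[n:6][n:5]1`. As drawn, from left to right, this step is a ring closure of an N-imidoyl nitrile imine to a 4H-1,2,4-triazole.

On the left, look at C4. It carries a methoxy group, a double bond to N7 and a single bond to N5. N7 carries a methyl group. N5 bears a formal negative charge, and its neighbour N6 bears a formal positive charge. N6 is joined to C9 by a triple bond, and C9 carries a para-fluorophenyl group. Now read along the chain from N7 through C4, N5 and N6 to C9, and you have the two atoms at its ends, N7 and C9.

The one bond drawn as new is C9-N7, and it joins those two ends. No bond is drawn as breaking. On the right you find the methoxy group still on C4, the methyl group still on N7 and the aryl group still on C9. The triazole on the right is a ring of five atoms. Keep N5-C4, C4-N7 and C9-N6 in mind too, the single, double and triple bonds of that chain as drawn. N7 and C9 are the atoms to watch as you walk the path.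

You now have the questions for the path, and you walk it from the reactant end to the product end. Two conventions come along. Energies are given in electronic energy at B3LYP-D3(BJ)/def2-SVP in the gas phase and a barrier is counted from the minimum at the reactant end of the path, unless something else is named. The bond orders are of Wiberg's kind, in the IAO basis and the charges are IAO charges.

Where does the transition state lie? The transition state comes at 17% of the stretch of the path in which the bonds change. Put your eye on C9 and N7 at that point. 17% of the way along the stretch of the path in which the bonds change, the electronic energy at B3LYP-D3(BJ)/def2-SVP in the gas phase lies 5.6 kcal/mol above the minimum at the reactant end of the path; C9-N7 measures 2.46 Å (bond order 0.17).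

How high is the barrier? The climb comes out as a barrier of 5.6 kcal/mol in electronic energy above the minimum at the reactant end of the path at B3LYP-D3(BJ)/def2-SVP in the gas phase. Beside it stands a barrier of 4.7 kcal/mol in electronic energy above the minimum at the reactant end of the path at ωB97M-V/def2-TZVP//B3LYP-D3(BJ)/def2-SVP in the gas phase.

Is this transition state early or late? At the transition state the forming bond stands at 12% of its change in bond order; under 40% counts as early and over 60% as late, so it is early; the per cent of the stretch measures something else, the place on the way. Along the path the bonds change in one stage.

Where along the stretch is C9-N7 half changed? C9-N7 is half changed at 55% of the stretch of the path in which the bonds change.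

Now turn back to C9 and N7. 99% of the way along the stretch of the path in which the bonds change, the electronic energy at B3LYP-D3(BJ)/def2-SVP in the gas phase lies 35.9 kcal/mol below the minimum at the reactant end of the path; C9-N7 measures 1.49 Å (bond order 1.09). The point at 99% of that stretch is not the path's end: its energy stands 15.1 kcal/mol above the minimum at the product end of the path. The whole step has a reaction energy that comes to -51.0 kcal/mol in electronic energy between the minima at the two ends of the path at B3LYP-D3(BJ)/def2-SVP in the gas phase. B3LYP-D3(BJ)/def2-SVP puts this step's reaction energy too high: on the same geometries ωB97M-V/def2-TZVP gives -58.7 kcal/mol.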